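`[H]/N=C1/C[N:7]=[CH:2][N:4]=[C:3]1C`

The bonds that change in this step lie in a ring of four atoms at the saddle point: N7, C2, N4 and C3. In the reactant `[H]/N=C1/C[N:7]=[CH:2][N:4]=[C:3]1C` these atoms are a chain inside a six-membered ring. N7 is doubly bonded to C2, C2 is singly bonded to N4, and N4 is doubly bonded to C3, the carbon that bears the methyl group. N7 and C3 are joined only by way of the rest of the ring, through the methylene group and the carbon of the exocyclic imine.

In the product `[H]/N=C1/C[N:7]2[CH:2]=[N:4][C:3]12C` that gap is closed. C3-N7 forms, and the six-membered ring is thereby divided into two four-membered rings that share this new bond. The drawn structures show the other changes. C3-N4 drops to a single bond. C2-N4 rises to a double bond. C2-N7 drops to a single bond. The exocyclic imine and the methyl group are drawn alike on both sides. The whole step reads `[H]/N=C1/C[N:7]=[CH:2][N:4]=[C:3]1C>>[H]/N=C1/C[N:7]2[CH:2]=[N:4][C:3]12C`.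

The saddle point and the minima on both sides of it were optimised at B3LYP-D3(BJ)/def2-SVP; every other level enters as a single point on those geometries. Two questions are then open. How high is the barrier to this ring closure, and how much does the number move when the level is changed? As to conventions, barriers are counted from the minimum at the reactant end of the path; unless something else is named they are given in electronic energy, in the gas phase, at B3LYP-D3(BJ)/def2-SVP.

For the closure of C3-N7 the calculation finds a barrier in electronic energy above the minimum at the reactant end of the path at B3LYP-D3(BJ)/def2-SVP in the gas phase that comes to 73.4 kcal/mol. The product side is described by a reaction energy in electronic energy between the minima at the two ends of the path at B3LYP-D3(BJ)/def2-SVP in the gas phase that comes to 42.5 kcal/mol.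

What does the dispersion term contribute? Leaving it out yields a barrier in electronic energy above the minimum at the reactant end of the path at B3LYP/def2-SVP//B3LYP-D3(BJ)/def2-SVP in the gas phase that comes to 73.2 kcal/mol. Put as a shift, at B3LYP-D3(BJ)/def2-SVP, in electronic energy, the D3(BJ) dispersion term moves the barrier, counted from the minimum at the reactant end of the path, by 0.1 kcal/mol, which counts as about the same. The companion number is a reaction energy in electronic energy between the minima at the two ends of the path at B3LYP/def2-SVP//B3LYP-D3(BJ)/def2-SVP in the gas phase that comes to 42.0 kcal/mol.

The next level in the series gives a barrier in electronic energy above the minimum at the reactant end of the path at M06-2X/def2-TZVP//B3LYP-D3(BJ)/def2-SVP in the gas phase that comes to 73.3 kcal/mol. Against the geometry's own level, in electronic energy in the gas phase, the change from B3LYP-D3(BJ)/def2-SVP to M06-2X/def2-TZVP//B3LYP-D3(BJ)/def2-SVP moves the barrier, counted from the minimum at the reactant end of the path, by 0.0 kcal/mol, which counts as about the same. Between the end points the computed value is a reaction energy in electronic energy between the minima at the two ends of the path at M06-2X/def2-TZVP//B3LYP-D3(BJ)/def2-SVP in the gas phase that comes to 38.3 kcal/mol.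

The remaining level returns a barrier in electronic energy above the minimum at the reactant end of the path at ωB97M-V/def2-TZVP//B3LYP-D3(BJ)/def2-SVP in the gas phase that comes to 70.5 kcal/mol, and it comes with a reaction energy in electronic energy between the minima at the two ends of the path at ωB97M-V/def2-TZVP//B3LYP-D3(BJ)/def2-SVP in the gas phase that comes to 36.2 kcal/mol. For this saddle point, in electronic energy in the gas phase, the change from B3LYP-D3(BJ)/def2-SVP to ωB97M-V/def2-TZVP//B3LYP-D3(BJ)/def2-SVP lowers the barrier, counted from the minimum at the reactant end of the path, by 2.9 kcal/mol.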